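Bonds to track in `N#Cc1cccc([C@@H:3]2[CH:4]=[CH:6][O:2]2)c1>>N#Cc1cccc(/[CH:3]=[CH:4]\[CH:6]=[O:2])c1`: O2-C3, O2-C6, C4-C3 and C6-C4.

As drawn, from left to right, this step is a four-electron ring opening of a 2H-oxete.

The reactant is a four-membered ring of O2, C3, C4 and C6, with a double bond between C4 and C6 and with O2 joined to both C6 and C3. C3 is the saturated ring carbon. It carries one hydrogen and a phenyl ring with a cyano group in the meta position, and it is a stereocentre as drawn. C4 and C6 carry one hydrogen each.

O2-C3 breaks, which opens the ring. C4-C3 rises to a double bond, C6-C4 drops to a single bond, and O2-C6 rises to a double bond.

The product is an open-chain aldehyde with C6 as its carbonyl carbon. C3 is an alkene carbon bonded directly to the aryl ring, and the stereocentre is gone. The new alkene is drawn cis: the aryl ring on C3 and the aldehyde group on C4 stand on the same side.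

Every structure stays as optimised in the gas phase; a solvent model changes the energy alone; each barrier stands above the reactant at its lowest located minimum; every barrier here is an electronic energy at B3LYP-D3(BJ)/def2-SVP. The barrier of this step is 24.9 kcal/mol in the gas phase, 23.1 kcal/mol in a conductor-like polarizable continuum model of acetonitrile; that makes a shift of -1.8 kcal/mol. In the class as counted, 318 steps, the shift of the barrier has -1.7 kcal/mol as its median and -2.4 kcal/mol to -0.8 kcal/mol as the span of eight in ten; this step is one of the counted; it lies within that span. If a further step of this class is in question, to get the barrier in the conductor-like model of acetonitrile, take 1.7 kcal/mol off the one in the gas phase, plus or minus 0.9 kcal/mol, the farthest that the span runs from its median; what the margin covers is the shift's spread among the counted steps, not a model's error; the margin of this class is larger than half of its median shift (0.9 kcal/mol against 1.7 kcal/mol): in eight of ten counted steps the barrier shifts the same way, by -2.4 kcal/mol at one end and -0.8 kcal/mol at the other. Worked through for this step, 24.9 kcal/mol less 1.7 kcal/mol equals 23.2 kcal/mol; in the conductor-like model of acetonitrile the calculation finds 23.1 kcal/mol, so that 0.1 kcal/mol lies between the two, inside the margin; had nothing been taken off, 1.8 kcal/mol would lie between the two.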